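Around the reacting atoms of `C=C(C)[C:5](=O)[C:1](=[O:3])[NH:7]N>>[O+:3]#[C-:1].C=C(C)[C:5](=O)[NH:7]N` sit an isopropenyl group, on the ketone carbon C5, and an amino group, on the nitrogen N7. The steps classed with this one are steps that start from one molecule, taken from a public data set and computed anew; they share one pattern of bonds with it: a carbon-nitrogen bond forms, a carbon-carbon bond breaks, a carbon-nitrogen bond breaks and a carbon-oxygen double bond becomes a triple bond. For the class it counts which bonds change and which of them share an atom, nothing else in the molecule; no member has more than 10 non-hydrogen atoms.

What is the starting molecule? It is one open chain with two carbonyl carbons side by side. C5 bears the isopropenyl group, a carbon with a methyl group and a terminal methylene, and its own doubly bonded oxygen. C5 is also bonded to C1. C1 holds O3 by a double bond and N7 by a single bond. N7 carries one hydrogen and the amino group, which makes the end of the chain a hydrazide.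

Which bonds change between these atoms? Two bonds break and one forms: C1-C5 breaks, N7-C1 breaks, and the new bond N7-C5 forms. C1-O3 rises to a triple bond.

What shape do the reacting atoms take at the saddle point? There C1, C5 and N7 form a ring of three atoms, and O3 lies outside it.

What comes out? One molecule becomes two. Carbon monoxide, `[C-:1]#[O+:3]`, consists of C1 and O3 alone, with a formal negative charge on C1 and a formal positive charge on O3. In `C=C(C)[C:5](=O)[NH:7]N`, C5 now bears N7 directly.

Both barriers count from the minimum at the reactant end of the path, at B3LYP-D3(BJ)/def2-SVP, with geometries and harmonic frequencies of that level, as an ideal gas at 298.15 K and 1 atm; in this class one molecule passes through the saddle point. From electronic to Gibbs free energy a barrier adds three changes: zero-point energy, thermal enthalpy, and entropy times minus the temperature. A correction of -2.0 kcal/mol leads from this step's barrier of 64.4 kcal/mol in electronic energy to 62.4 kcal/mol in free energy. 61 steps counted for the class: a median correction of -2.4 kcal/mol, four in five between -3.4 kcal/mol and -1.4 kcal/mol; this step's correction lies inside that range. A margin of 1.0 kcal/mol around the electronic barrier less 2.4 kcal/mol took in at least four in five of these steps: keep it for a further step. For this step the median correction gives 62.0 kcal/mol, the computed barrier 62.4 kcal/mol: a gap of 0.4 kcal/mol, inside the margin.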